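Let us begin with what the forecaster can see and what it cannot: it has the structures, the bonds that change, the level, the medium and the question, and it has no number from the calculation. So we put on the board what it had in front of it, `C[S:3]C.C1CC1[CH2:1][Cl:9]>>C[S+:3](C)[CH2:1]C1CC1.[Cl-:9]`.

The step drawn here, read from left to right, is a bimolecular alkylation of a sulfide by an alkyl halide to a sulfonium salt.

Partner A is `C[S:3]C`, which bears S3, and partner B is `[Cl:9][CH2:1]C1CC1`, which bears C1 and Cl9. S3 carries two methyl groups. Partner B contains a three-membered carbon ring. A ring carbon bears C1, and C1 bears Cl9. Reading across the arrow, S3-C1 forms and C1-Cl9 breaks, S3 ends up with a formal positive charge, and Cl9 leaves as chloride.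

Now we follow the forecaster from those drawings alone. The forecaster reasoned that sulfur would attack C1 from the back and that chloride would leave in the same motion. It argued that two neutral partners would separate into ions here. It reasoned that the polar medium would be essential to keep the barrier within reach, and it expected a slow step even so. The ring should give small assistance. The forecaster inferred a value for the barrier from these considerations. A moderate leaving group and a neutral sulfur nucleophile should give a fairly symmetric saddle point. The forecaster pictured C1-Cl9 stretched from its reactant length and S3-C1 still elongated beyond its final length. It assumed both partial bonds to be comparable in extent. The forecaster concluded that the transition state would be central.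

With that on the board, we turn to the calculation and walk along the path. The path has a single stage, and the saddle point on it has a single imaginary frequency of 258i cm-1. On the breaking side we have C1-Cl9 measuring 1.85 Å at the reactant end of the path and then C1-Cl9 measuring 2.51 Å at the transition state. The forecast of 2.40 Å for C1-Cl9 came out 0.11 Å too short, which counts as a hit. On the forming side we set S3-C1 measuring 1.84 Å at the product end of the path beside S3-C1 measuring 2.66 Å at the transition state. The forecast of 2.50 Å for S3-C1 came out 0.16 Å too short. Across C1 the saddle point has an angle S3-C1-Cl9 of 155° at the transition state.

How far have the two bonds come at that point? For this question, bond orders are Wiberg bond orders in the IAO basis and charges are IAO charges, at B3LYP-D3(BJ)/ma-def2-SVP (with p functions on hydrogen). The saddle point has S3-C1 with a bond order of 0.28 at the transition state and C1-Cl9 with a bond order of 0.35. S3-C1 has covered 30% of the way to its product bond order, and C1-Cl9 has covered 64% of the way to its product bond order. The two forming and breaking bonds have made 47% of their change in bond order on average. The blind forecast that the transition state would be central holds: the transition state is central. Looking at the two bonds one against the other, C1-Cl9 is further along than S3-C1 at the transition state, and along the path C1-Cl9 changes before S3-C1.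

Next we follow the electrons. On Cl9 we go from a charge of -0.21 e on Cl9 at the reactant end of the path to a charge of -0.73 e on Cl9 at the transition state. On S3 we go from a charge of 0.04 e on S3 at the reactant end of the path to a charge of 0.21 e on S3 at the transition state. Between the molecules, partner A has given up 0.23 e of charge at the transition state. For the frontier orbitals, the gap from the HOMO of partner A to the LUMO of partner B at B3LYP-D3(BJ)/ma-def2-SVP (with p functions on hydrogen), 6.3 eV, is smaller than the gap from the HOMO of partner B to the LUMO of partner A at B3LYP-D3(BJ)/ma-def2-SVP (with p functions on hydrogen), 8.4 eV.

That brings us to the energies, and we fix our terms: what follows is free energy (low modes after Grimme, 1 M) at ωB97M-V/def2-TZVP on geometries from B3LYP-D3(BJ)/ma-def2-SVP (with p functions on hydrogen) in a conductor-like polarizable continuum model of acetonitrile wherever nothing else is named, with each barrier counted from the separated molecules; the geometries were optimised in that medium too. We start with the cost of reaching the saddle shape, where the 0.1 kcal/mol of electronic energy to distort partner A, the 18.9 kcal/mol of electronic energy to distort partner B and the electronic interaction energy of -8.9 kcal/mol between them add up to the barrier of 10.1 kcal/mol in electronic energy above the separated molecules at B3LYP-D3(BJ)/ma-def2-SVP (with p functions on hydrogen) in a conductor-like polarizable continuum model of acetonitrile. The medium comes in here as well: going from the gas phase to a conductor-like polarizable continuum model of acetonitrile at B3LYP-D3(BJ)/ma-def2-SVP (with p functions on hydrogen), both on the geometries optimised in a conductor-like polarizable continuum model of acetonitrile, in electronic energy, lowers the barrier, counted from the separated molecules, by 12.2 kcal/mol. Across the whole arrow the calculation has a reaction energy in free energy (low modes after Grimme, 1 M) between the separate, relaxed molecules of the two sides at ωB97M-V/def2-TZVP//B3LYP-D3(BJ)/ma-def2-SVP (with p functions on hydrogen) in a conductor-like polarizable continuum model of acetonitrile that comes to 3.5 kcal/mol.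

One question remains on the board, the height of the climb. In the calculation, keeping the structures of the saddle point and of the minima on both sides as B3LYP-D3(BJ)/ma-def2-SVP (with p functions on hydrogen) gave them, the barrier in free energy (low modes after Grimme, 1 M) above the separated molecules in a conductor-like polarizable continuum model of acetonitrile is 19.1 kcal/mol at B3LYP-D3(BJ)/ma-def2-SVP (with p functions on hydrogen), 21.8 kcal/mol at B3LYP-D3(BJ)/def2-TZVP, 29.3 kcal/mol at M06-2X/def2-TZVP, 26.4 kcal/mol at PBE0-D3(BJ)/def2-TZVP and 28.8 kcal/mol at ωB97M-V/def2-TZVP. The blind forecast of 25.0 kcal/mol for the barrier in free energy (low modes after Grimme, 1 M) above the separated molecules at ωB97M-V/def2-TZVP//B3LYP-D3(BJ)/ma-def2-SVP (with p functions on hydrogen) in a conductor-like polarizable continuum model of acetonitrile came out 3.8 kcal/mol too low.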